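`[CH2:7]=[S+:6][O-:8].C[C:9](C)=[CH:5]C(F)(F)F>>C[C:9]1(C)[CH2:7][S:6][O:8][C@@H:5]1C(F)(F)F`

`[CH2:7]=[S+:6][O-:8].C[C:9](C)=[CH:5]C=O>>C[C:9]1(C)[CH2:7][S:6][O:8][C@@H:5]1C=O`

The two reactions drawn here belong to one class: read from left to right, each is a 1,3-dipolar cycloaddition of a sulfine (a thiocarbonyl oxide) to an alkene.

One group is all that changes between the two structures: the trifluoromethyl member has a trifluoromethyl group on C5, and the formyl member has a formyl group on that same carbon. Everything else in the drawings is shared. The dipole in both is the same small sulfine: a methylene carbon, C7, double-bonded to a positively charged sulfur, S6, which carries a negatively charged oxygen, O8. In the alkene partner, C9 bears two methyl groups and is double-bonded to C5, which bears one hydrogen and the varied group. In both members two new bonds form: C7-C9 closes one end and O8-C5 closes the other. Nothing is drawn as cut outright. C7-S6 drops to a single bond, and C9-C5 drops to a single bond. The varied group sits directly on C5, an atom that takes one of the new bonds. Each product is a saturated five-membered ring running C9, C7, S6, O8, C5 and back to C9, with the two methyl groups on C9 and the varied group on C5, drawn as a defined stereocentre.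

Electronic energy and the level B3LYP-D3(BJ)/def2-SVP apply to every barrier here; the geometries come from the gas phase for both media; at 1.0 kcal/mol or less a gap counts as too close to call; either member's barrier starts from the separated molecules. In the gas phase, the trifluoromethyl member has a barrier of 11.5 kcal/mol and the formyl member one of 9.6 kcal/mol; the gap is 1.9 kcal/mol, and the lower barrier is the formyl member's. In a conductor-like polarizable continuum model of toluene the barrier is 12.6 kcal/mol for the trifluoromethyl member and 10.9 kcal/mol for the formyl member: the formyl member has the lower barrier, by 1.7 kcal/mol. With the change of medium the trifluoromethyl member's barrier moves by +1.1 kcal/mol and the formyl member's by +1.3 kcal/mol: the gap (the formyl member's barrier less the trifluoromethyl member's) goes from -1.9 kcal/mol to -1.7 kcal/mol and so moves by 0.2 kcal/mol. Across 435 counted pairs of 354 reactions in this class, the same change of medium moves a barrier by 1.2 kcal/mol in the median and a pair's gap by 0.3 kcal/mol, sizes without sign; eight of ten gaps move by 0.6 kcal/mol or less; among the 296 pairs with a called gap in the gas phase the order is the same in the conductor-like model of toluene for 271, the other way round for none and too close to call for 25; this pair is one of those counted. As for a further pair of this class, the gap in the gas phase stands for the gap in the conductor-like model of toluene, give or take 0.6 kcal/mol in eight cases of ten; a single barrier is another matter: its median move, 1.2 kcal/mol, is at least twice the gap's, 0.3 kcal/mol; what is counted is what the change of medium does to a pair's gap, not the error of the continuum model. The gap of this pair moves by 0.2 kcal/mol, which lies within the 0.6 kcal/mol that covers eight cases of ten; the order of the two holds, with the formyl member the lower in the gas phase as in the conductor-like model of toluene.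

How often such an estimate holds was counted on some computed cases of the class; for further cases it may hold less often.

Oxidised sulfur needs a larger basis than def2-SVP. The gas-phase barriers are better taken from ωB97M-V/def2-TZVP, which on the same geometries gives 23.9 kcal/mol for the trifluoromethyl member and 21.2 kcal/mol for the formyl member.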